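I write both down before anything else: `O=[c:5]1[o:4][n:7][cH:2][nH:11]1>>[N+:7]([O-:4])#[CH:2].O=[C:5]=[NH:11]`, and then `C[CH:9]1[CH2:3][O:1][CH2:15][CH:12]1N>>N[CH2:12][CH:15]=[O:1].C[CH:9]=[CH2:3]`. I take them in that order and call them the first reaction and the second reaction.

What goes into the first reaction? One molecule, `O=[c:5]1[o:4][n:7][cH:2][nH:11]1`, a single ring and nothing else. I walk around it. C5 carries an oxygen outside the ring, a carbonyl oxygen. C5 is bonded to O4 on one side and to N11 on the other. O4 is bonded to N7. N7 is bonded to C2. C2 carries a hydrogen and is bonded to N11. N11 carries a hydrogen too. That gives five ring atoms: two carbons, two nitrogens, one oxygen. The two ring nitrogens are not alike: N7 sits next to O4 and bears no hydrogen, N11 sits between the two carbons and bears one.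

Now the right side of the arrow. Two molecules stand there, and the ring is gone. One is `[N+:7]([O-:4])#[CH:2]`, a nitrile oxide: C2 at one end, N7 in the middle, O4 at the other end. The other is `O=[C:5]=[NH:11]`, isocyanic acid: the carbonyl oxygen, then C5, then N11 in a chain.

I read the changes off those two sets of atoms. C2 and N11 were neighbours and now sit in different molecules, so N11-C2 breaks. C5 and O4 were neighbours and now sit in different molecules, so C5-O4 breaks. Those are the two bonds that go, and nothing forms between atoms that were apart. The rest is bond order. C2-N7 rises to a triple bond. C5-N11 rises to a double bond. N7 ends with a formal plus charge and O4 with a formal minus charge, and the two stay bonded. No hydrogen changes partner: one stays on C2, the other on N11. The reacting atoms form a ring of five atoms at the transition state, the very five I walked around. What is new at the end is a carbon-nitrogen triple bond beside an oxygen, and two cumulated double bonds around C5.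

The level is ωB97M-V/def2-TZVP on geometries from B3LYP-D3(BJ)/def2-SVP in the gas phase throughout; each barrier is counted from the minimum at the reactant end of the path. Zero-point and thermal terms come from a frequency calculation at B3LYP-D3(BJ)/def2-SVP, at 298.15 K. For the first reaction, in kcal/mol: 78.1 in electronic energy, 73.3 with zero-point energy, 74.4 as an enthalpy, 71.9 as a free energy (harmonic, 1 atm), 72.0 as a free energy (low modes after Grimme, 1 M).

Now the second reaction, with one molecule going in, `C[CH:9]1[CH2:3][O:1][CH2:15][CH:12]1N`. Its ring also has five atoms, and I walk it from the oxygen: O1, C15, C12, C9, C3, back to O1. O1 is the only heteroatom in the ring. The other four are saturated carbons. C9 carries a methyl group. C12 carries an amino group. C15 and C3 are the methylene carbons on either side of O1. H15 is one of the two hydrogens on C15.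

Right of the arrow stand `N[CH2:12][CH:15]=[O:1]`, aminoacetaldehyde, and `C[CH:9]=[CH2:3]`, propene. The aldehyde holds C12, C15 and O1, with the amino group still on C12. Propene holds C9 and C3, with the methyl group still on C9.

Again I compare neighbours. C3 and O1 were bonded and now sit in different molecules, so C3-O1 breaks. C12 and C9 were bonded and now sit in different molecules, so C12-C9 breaks. H15 leaves its carbon as well: C15-H15 breaks and C12-H15 forms. That is the one new bond in the whole step. C12 began with a bond to C9 and ends with H15 in its place. The changes of order come on top. C15-O1 rises to a double bond, and O1 ends as the aldehyde oxygen. C9-C3 rises to a double bond, the alkene of propene. C15 keeps one hydrogen of its two. C12 ends as a methylene carbon beside the aldehyde carbon. The reacting atoms form a ring of six atoms at the transition state: the five ring atoms and H15. What is new at the end is an aldehyde group and an alkene, neither of them present in the ring.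

For the second reaction, in kcal/mol: 77.4 in electronic energy, 71.1 with zero-point energy, 72.0 as an enthalpy, 69.8 as a free energy (harmonic, 1 atm), 70.1 as a free energy (low modes after Grimme, 1 M). From 1 atm to 1 M neither free-energy barrier moves: in each reaction one species becomes one saddle point. What is left of the last step once the standard state is set aside, about +0.1 in the first reaction and about +0.2 kcal/mol in the second, is the low modes' treatment after Grimme.

I go back to the two drawings and lay the rings next to each other. Each ring has five atoms. Each loses two of its bonds and comes apart into a piece of three ring atoms and a piece of two. The ring of the first reaction holds three heteroatoms and a carbonyl group. The ring of the second reaction holds one heteroatom, and a methyl group and an amino group stand outside it. Nitrogen sits in the ring of one and outside the ring of the other. The ring oxygen ends on nitrogen in one reaction and on carbon in the other. One ring ends as a nitrile oxide and isocyanic acid, the other as an aldehyde and an alkene. Formal charges appear in the nitrile oxide and nowhere right of the other arrow.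

Reading both arrows again, I note that in the second reaction a hydrogen is among the atoms whose bonds form or break, in the first reaction none is; both start from one molecule and end as more than one; the two are paired because their electronic barriers lie within 5.0 kcal/mol, their heavy atoms within three, they share no molecule and are not of one class. In electronic energy the two barriers lie within 1.0 kcal/mol of each other; in free energy (low modes after Grimme, 1 M) the first reaction's is the higher by 1.9 kcal/mol. Zero-point energy gives +1.5, the step to enthalpy +0.2, the step to free energy -0.3 and the last step -0.2 kcal/mol to the first reaction's barrier less the second's: in sum +1.2 kcal/mol, from +0.7 kcal/mol in electronic energy to +1.9 kcal/mol in free energy (low modes after Grimme, 1 M); a plus raises the first reaction's barrier against the second's. The largest of the four parts is that of zero-point energy; among pairs of this kind (a hydrogen at the changing bonds in one reaction alone; both from one molecule to more than one) drawn as this one is, computed alike, in which one step leads at all, it is that step in 81 of every 100. Adding zero-point energy moves the second reaction's barrier by -6.3 and the first reaction's by -4.8 kcal/mol: the second reaction's step is the lower by 1.5 kcal/mol. C15-H15 sits on the ring carbon between O1 and C12 in the second reaction as drawn. The first reaction has two modes above 2,500 cm-1 in the reactant and two at the saddle point; the second has eleven and ten; in both the first count equals the number of bonds to hydrogen atoms; C15-H15, the one bond to hydrogen that breaks in the second reaction, stands beside one such mode that is missing at its saddle point; the first reaction has no bond to hydrogen that breaks and keeps every such mode. Both drawings carry bonds to hydrogen, and I take their stretches apart from everything else: the modes above 2,500 cm-1 move the first reaction's barrier by +0.2 and the second's by -3.6 kcal/mol: the second reaction's part is the lower by 3.8 kcal/mol; all other modes together move the first's by -5.0 and the second's by -2.7 kcal/mol. H15 of the second reaction is the one hydrogen on the move in my pair: as in 82 of 100 pairs of this kind, the reaction with a hydrogen among the atoms whose bonds form or break has the lower zero-point step; this share is counted over all pairs of the kind, and asks only which zero-point step is the lower. Stretches of bonds to hydrogen make up the modes above 2,500 cm-1; the second reaction's saddle point has one such stretch fewer than the reactant, that of the bond to hydrogen that breaks, and that stretch's zero-point energy comes off the barrier; of the 3.8 kcal/mol that the modes above 2,500 cm-1 put between the two zero-point steps, all other modes together take back 2.3 kcal/mol.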